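`C/[N+:7]([O-:9])=[CH:8]/c1cccc(Cl)c1.N#CC[C:1]#[CH:5]`

Notes to self, nitrone step. Groups first: C8 carries one hydrogen and a meta-chlorophenyl ring, and N7 next to it carries a methyl group and O9. On the other partner, C5 is the terminal alkyne carbon with its hydrogen, and C1 carries the cyanomethyl group.

The step as drawn: `C/[N+:7]([O-:9])=[CH:8]/c1cccc(Cl)c1.N#CC[C:1]#[CH:5]>>C[N:7]1[O:9][C:1](CC#N)=[CH:5][C@H:8]1c1cccc(Cl)c1`

The step drawn here, read from left to right, is a 1,3-dipolar cycloaddition of a nitrone to an alkyne.

Reading the drawing: C8-C5 forms and O9-C1 forms, so a ring closes. C8-N7 drops to a single bond. The product ring holds N7, O9, C1, C5 and C8, five atoms, with a double bond between C1 and C5.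

The forecaster reasoned that the meta-chloro ring would slightly lower the electron density of the nitrone. It reasoned that the cyanomethyl group should withdraw by induction and make the alkyne a somewhat better acceptor. The barrier would then sit between those of an unactivated alkyne and an ester-activated one. The forecaster argued that the linear triple bond must bend and that alkynes would react less readily than alkenes toward nitrones. For the overall energy, the forecaster reasoned that two pi bonds would be traded for two new sigma bonds. It also thought that the ring would keep a double bond conjugated with the oxygen and nitrogen lone pairs (a mistake for the nitrogen, as only the oxygen is conjugated with that bond), and it expected a strongly exothermic step.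

Convention for these notes: what follows is electronic energy at ωB97M-V/def2-TZVP on geometries from B3LYP-D3(BJ)/def2-SVP in the gas phase, with each barrier counted from the separated molecules, wherever nothing else is named.

The calculation gives a barrier of 12.1 kcal/mol in electronic energy above the separated molecules at ωB97M-V/def2-TZVP//B3LYP-D3(BJ)/def2-SVP in the gas phase.

As for the climb, the blind forecast of 16.5 kcal/mol for the barrier in electronic energy above the separated molecules at ωB97M-V/def2-TZVP//B3LYP-D3(BJ)/def2-SVP in the gas phase turned out 4.4 kcal/mol too high.

Now through the kinds of energy. Vibrations enter with a barrier of 13.0 kcal/mol in electronic energy with zero-point energy above the separated molecules at ωB97M-V/def2-TZVP//B3LYP-D3(BJ)/def2-SVP in the gas phase. The next kind along brings a barrier of 12.6 kcal/mol in enthalpy above the separated molecules at ωB97M-V/def2-TZVP//B3LYP-D3(BJ)/def2-SVP in the gas phase.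

The free energy of activation is the difference in free energy between the saddle point and the separated molecules, the quantity that enters a rate expression.

Its first form here is a barrier of 25.6 kcal/mol in free energy (harmonic, 1 atm) above the separated molecules at ωB97M-V/def2-TZVP//B3LYP-D3(BJ)/def2-SVP in the gas phase. The low-mode treatment brings a barrier of 26.8 kcal/mol in free energy (low modes after Grimme, 1 atm) above the separated molecules at ωB97M-V/def2-TZVP//B3LYP-D3(BJ)/def2-SVP in the gas phase. The standard state comes in with a barrier of 23.7 kcal/mol in free energy (harmonic, 1 M) above the separated molecules at ωB97M-V/def2-TZVP//B3LYP-D3(BJ)/def2-SVP in the gas phase. The last combination is a barrier of 24.9 kcal/mol in free energy (low modes after Grimme, 1 M) above the separated molecules at ωB97M-V/def2-TZVP//B3LYP-D3(BJ)/def2-SVP in the gas phase.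

Now the method, with the structures left alone. Keeping the structures of the saddle point and of the minima on both sides as B3LYP-D3(BJ)/def2-SVP gave them, the barrier in electronic energy above the separated molecules in the gas phase is 8.2 kcal/mol at B3LYP-D3(BJ)/def2-SVP, 15.8 kcal/mol at B3LYP/6-31G(d), 13.2 kcal/mol at B3LYP-D3(BJ)/def2-TZVP, 9.3 kcal/mol at M06-2X/6-31G(d) and 12.1 kcal/mol at ωB97M-V/def2-TZVP.

Pair by pair, set against B3LYP-D3(BJ)/def2-SVP, B3LYP/6-31G(d)//B3LYP-D3(BJ)/def2-SVP raises the barrier, counted from the separated molecules, by 7.6 kcal/mol; both barriers are in electronic energy in the gas phase. The second pair: set against B3LYP-D3(BJ)/def2-SVP, B3LYP-D3(BJ)/def2-TZVP//B3LYP-D3(BJ)/def2-SVP raises the barrier, counted from the separated molecules, by 5.0 kcal/mol; both barriers are in electronic energy in the gas phase. The third pair: set against B3LYP-D3(BJ)/def2-SVP, M06-2X/6-31G(d)//B3LYP-D3(BJ)/def2-SVP raises the barrier, counted from the separated molecules, by 1.1 kcal/mol; both barriers are in electronic energy in the gas phase.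

Continuum solvent comes at the end of the barrier notes: at B3LYP-D3(BJ)/def2-SVP, in electronic energy, a conductor-like polarizable continuum model of acetonitrile in place of the gas phase raises the barrier, counted from the separated molecules, by 4.5 kcal/mol. Swapping the model, at B3LYP-D3(BJ)/def2-SVP, in electronic energy, the SMD (solvation model based on density) continuum model of acetonitrile in place of the gas phase raises the barrier, counted from the separated molecules, by 4.3 kcal/mol. A second solvent next: at B3LYP-D3(BJ)/def2-SVP, in electronic energy, a conductor-like polarizable continuum model of toluene in place of the gas phase raises the barrier, counted from the separated molecules, by 2.4 kcal/mol. Once more with the other model, at B3LYP-D3(BJ)/def2-SVP, in electronic energy, the SMD (solvation model based on density) continuum model of toluene in place of the gas phase raises the barrier, counted from the separated molecules, by 2.6 kcal/mol.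

Where does the step lead?

The path ends with a reaction energy of -40.1 kcal/mol in electronic energy between the minima at the two ends of the path at ωB97M-V/def2-TZVP//B3LYP-D3(BJ)/def2-SVP in the gas phase.

The geometry's own method gives a reaction energy of -33.9 kcal/mol in electronic energy between the minima at the two ends of the path at B3LYP-D3(BJ)/def2-SVP in the gas phase.

The fully separated species give a reaction energy of -50.9 kcal/mol in electronic energy between the separate, relaxed molecules of the two sides at ωB97M-V/def2-TZVP//B3LYP-D3(BJ)/def2-SVP in the gas phase.

The blind forecast of -41.0 kcal/mol for the reaction energy in electronic energy between the separate, relaxed molecules of the two sides at ωB97M-V/def2-TZVP//B3LYP-D3(BJ)/def2-SVP in the gas phase turned out 9.9 kcal/mol too high.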